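Question: how high is the barrier of the step `Cc1cc(C)c[n:9]c1.C1CC1[C:7](=[O:6])[O:8][OH:4]>>Cc1cc(C)c[n+:9]([O-:4])c1.C1CC1[C:7]([OH:6])=[O:8]`, and which numbers can rightly be quoted for it?

Two bonds form, N9-O4 and H4-O6, and two bonds break, O4-H4 and O4-O8. O8-C7 rises to a double bond, and C7-O6 drops to a single bond. The step drawn here, read from left to right, is an oxidation of a pyridine at nitrogen to its N-oxide by a peracid. The pyridine carries two methyl groups on its six-membered ring. The peracid carries a cyclopropyl group on C7. In the products, N9 bears a positive formal charge and O4 a negative one, while the former H4 sits on O6, and the acid group remains on the cyclopropyl group.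

Three questions are open. How high is the saddle point in bare electronic energy? Where does it stand in each other kind of energy? From which starting point is it counted?

For the answer, energies are given in electronic energy at ωB97M-V/def2-TZVP//B3LYP-D3(BJ)/def2-SVP in the gas phase and a barrier is counted from the separated molecules, unless something else is named. The calculation arrives at a barrier that comes to 21.5 kcal/mol in electronic energy above the separated molecules at ωB97M-V/def2-TZVP//B3LYP-D3(BJ)/def2-SVP in the gas phase.

Zero-point energy is the vibrational energy that a molecule keeps even at absolute zero. Going from electronic energy to electronic energy with zero-point energy at B3LYP-D3(BJ)/def2-SVP in the gas phase moves the barrier, counted from the separated molecules, by 0.2 kcal/mol: the two values count as about the same. With this term the step has a barrier that comes to 21.3 kcal/mol in electronic energy with zero-point energy above the separated molecules at ωB97M-V/def2-TZVP//B3LYP-D3(BJ)/def2-SVP in the gas phase.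

Enthalpy is the next kind of energy, and here the step has a barrier that comes to 21.5 kcal/mol in enthalpy above the separated molecules at ωB97M-V/def2-TZVP//B3LYP-D3(BJ)/def2-SVP in the gas phase. Going from electronic energy to enthalpy at B3LYP-D3(BJ)/def2-SVP in the gas phase moves the barrier, counted from the separated molecules, by 0.0 kcal/mol: the two values count as about the same.

Going from electronic energy to free energy (harmonic, 1 atm) at B3LYP-D3(BJ)/def2-SVP in the gas phase raises the barrier, counted from the separated molecules, by 9.5 kcal/mol. The step then stands at a barrier that comes to 31.0 kcal/mol in free energy (harmonic, 1 atm) above the separated molecules at ωB97M-V/def2-TZVP//B3LYP-D3(BJ)/def2-SVP in the gas phase.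

The treatment of the low modes is the next choice, and with it the calculation reaches a barrier that comes to 33.2 kcal/mol in free energy (low modes after Grimme, 1 atm) above the separated molecules at ωB97M-V/def2-TZVP//B3LYP-D3(BJ)/def2-SVP in the gas phase.

The standard state is the last choice on this route. The harmonic treatment then gives a barrier that comes to 29.1 kcal/mol in free energy (harmonic, 1 M) above the separated molecules at ωB97M-V/def2-TZVP//B3LYP-D3(BJ)/def2-SVP in the gas phase. The treatment of the low modes gives a barrier that comes to 31.4 kcal/mol in free energy (low modes after Grimme, 1 M) above the separated molecules at ωB97M-V/def2-TZVP//B3LYP-D3(BJ)/def2-SVP in the gas phase.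

The second starting point is the complex that the pyridine and the peracid form. Counted from there, the step has a barrier that comes to 30.8 kcal/mol in electronic energy above the complex of the two partners at ωB97M-V/def2-TZVP//B3LYP-D3(BJ)/def2-SVP in the gas phase. Counted from the complex of the two partners the barrier in electronic energy at B3LYP-D3(BJ)/def2-SVP in the gas phase is 14.3 kcal/mol higher than counted from the separated molecules. One caution: in a basis of this size each partner borrows the other's basis functions once the two are close, which lowers the complex and the transition state by a few kcal/mol against the separated molecules (basis-set superposition). The same starting point in free energy brings a barrier that comes to 29.6 kcal/mol in free energy (low modes after Grimme, 1 atm) above the complex of the two partners at ωB97M-V/def2-TZVP//B3LYP-D3(BJ)/def2-SVP in the gas phase.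

Where does the step lead? The path has a reaction energy that comes to -27.4 kcal/mol in electronic energy between the minima at the two ends of the path at ωB97M-V/def2-TZVP//B3LYP-D3(BJ)/def2-SVP in the gas phase. The step shows a reaction energy that comes to -30.7 kcal/mol in electronic energy between the minima at the two ends of the path at B3LYP-D3(BJ)/def2-SVP in the gas phase.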